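Bonds to account for in `O=[S:7]1(=O)[CH2:2][CH:1]=[C:6](C2CC2)[C@H:9]1c1ccccc1>>O=[S:7]=O.c1ccc(/[CH:9]=[C:6](\C2CC2)[CH:1]=[CH2:2])cc1`: C2-S7 and C9-S7 break, and the sulfur leaves the ring with both its oxygens as sulfur dioxide. No new bond joins atoms that were unbonded in the reactant. The reactant is a five-membered cyclic sulfone with one carbon-carbon double bond in the ring. Going round it once from the sulfur: S7 carries two oxo oxygens and is joined to C2 and C9; C2 is a methylene carbon; C1 bears one hydrogen and is double-bonded to C6; C6 carries a cyclopropyl group and is joined to C9; C9 carries a phenyl group and one hydrogen. C9 is the one stereocentre of the ring, drawn with a defined configuration. Along the four-carbon chain, C2-C1 rises to a double bond, C6-C9 rises to a double bond, and C1-C6 drops to a single bond. The organic product is an open-chain diene: C2 is now a terminal methylene end, and C9 is now an alkene carbon in a stereogenic double bond, its stereocentre gone.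

A card (the numbers of one class's reactions, counted together) of this reaction's class rests on 34 reactions that we have computed ourselves; each is, as drawn, a cheletropic loss of sulfur dioxide from a 3-sulfolene to a diene; all of them start from a 2-methyl-3-sulfolene with a group at position 3, or a 2-phenyl-3-sulfolene with a group at position 3 or 4; for each the path counted is the one that forms the new stereogenic double bond in the (Z) form. At ωB97M-V/def2-TZVP//B3LYP-D3(BJ)/def2-SVP in the gas phase, all energies are electronic; a barrier counts from the minimum at the reactant end of the path. Eight of ten barriers of the card lie between 31.9 kcal/mol and 37.2 kcal/mol; the median is 33.0 kcal/mol. How far the median of the others carries as an estimate, the members show: left out in turn and given it, they are missed by 1.5 kcal/mol on the mean; for 74% of them it lies within two kcal/mol. Estimated from the other members alone, this reaction's barrier is 33.0 kcal/mol. Computed, this reaction's barrier comes to 30.6 kcal/mol. The range of eight in ten of the card's barriers has this one under its lower end. The estimate is 2.4 kcal/mol too high; this miss is larger than the card's mean error, 1.5 kcal/mol. For the two breaking bonds the card keeps two counts: one of the shorter and one of the longer in each reaction; at the saddle point, the shorter breaking bond (C9-S7 here): between 2.17 Å and 2.29 Å in eight of ten of the card's reactions, 2.21 Å by the card's estimate, 2.23 Å in the calculation; the longer breaking bond (C2-S7 here): between 2.36 Å and 2.52 Å in eight of ten of the card's reactions, 2.41 Å by the card's estimate, 2.35 Å in the calculation.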